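At the reactant end of the path stand the carbodiimide and the carboxylic acid of the step `C[N:4]=[C:6]=[N:3]c1ccoc1.C[C:1](=[O:9])[OH:5]>>C/[N:4]=[C:6](/[NH:3]c1ccoc1)[O:9][C:1](C)=[O:5]`. As drawn, from left to right, this step is an addition of a carboxylic acid to a carbodiimide over a ring of six, giving the O-acylisourea. In the carbodiimide, C6 lies between two nitrogens and carries a double bond to each: N4 bears the methyl group, and N3 bears a ring of five atoms that holds one oxygen. In the acid, C1 bears a methyl group, a double bond to O9 and a single bond to O5, and O5 carries H5. In the drawn product, N3 carries the former H5 and keeps its ring, C6 is bound to N3, N4 and O9, and O9 links C6 to C1, while O5 is the doubly bonded oxygen on C1. Reading the two sides against each other, N3-H5 and C6-O9 form and O5-H5 breaks. C1-O5 rises to a double bond, O9-C1 drops to a single bond, and N3-C6 drops to a single bond. H5 thus has to pass from O5 to N3, and O9 is the oxygen that becomes bound to C6. That leaves the path itself to follow, with H5 and O9 as the atoms to watch.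

The level is B3LYP-D3(BJ)/def2-SVP in the gas phase and the energies are given in electronic energy, unless something else is named; a barrier is counted from the complex of the two partners. Bond orders are Wiberg bond orders in the IAO basis. Where on the path does the transition state lie? The transition state comes at 45% of the stretch of the path in which the bonds change. How far along are the forming and breaking bonds at that point? The three forming and breaking bonds have made 46% of their change in bond order at the transition state, on average: by that measure (under 40% early, over 60% late) it is central; where it lies on the way, in per cent of the stretch, is another measure. How high does the transition state stand? The calculation gives a barrier of 15.9 kcal/mol in electronic energy above the complex of the two partners at B3LYP-D3(BJ)/def2-SVP in the gas phase. Beside it stands a barrier of 18.1 kcal/mol in electronic energy above the complex of the two partners at ωB97M-V/def2-TZVP//B3LYP-D3(BJ)/def2-SVP in the gas phase.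

Do the two bonds at H5 change together or one after the other? Along the path N3-H5 and O5-H5 change together. O5-H5 and N3-H5 are about equally far along at the transition state. Where does C6-O9 stand against these two at the transition state? At the transition state, N3-H5 is further along than C6-O9. At the transition state, C6-O9 is less advanced than O5-H5.

The next stop looks at H5, held between N3 and O5, and at O9 on its way to C6. 50% into the stretch of the path in which the bonds change, the electronic energy at B3LYP-D3(BJ)/def2-SVP in the gas phase stands at 15.3 kcal/mol above the complex of the two partners; N3-H5 is 1.12 Å long (bond order 0.60), C6-O9 is 1.97 Å long (0.35), O5-H5 is 1.39 Å long (0.27). Further along, H5 and O9 are again the atoms to read. 97% into that stretch the energy stands at 0.2 kcal/mol; N3-H5 is 1.02 Å long (bond order 0.79), C6-O9 is 1.46 Å long (0.86), O5-H5 is 1.67 Å long (0.10). The point at 97% of that stretch is not the path's end: its energy stands 5.3 kcal/mol above the minimum at the product end of the path. The step comes with a reaction energy in electronic energy between the minima at the two ends of the path at B3LYP-D3(BJ)/def2-SVP in the gas phase that comes to -5.1 kcal/mol.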